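The reactant `OC[C:8]#[C:9][CH2:3][O:5][CH:4]=[CH2:2]` carries a vinyl ether at one end: the terminal methylene C2 is doubly bonded to C4, and C4 is bonded to the oxygen O5. O5 is tied through the methylene C3 to the alkyne carbon C9, which is triply bonded to C8. C8 bears a hydroxymethyl group that stands outside the reacting atoms.

Which bonds must change to reach `OC[C:8]([CH2:2][CH:4]=[O:5])=[C:9]=[CH2:3]`? C2-C8 forms, and O5-C3 breaks. C4-O5 rises to a double bond and gives the aldehyde. C3-C9 rises to a double bond, and C2-C4 drops to a single bond. The triple bond C9-C8 drops to a double bond, so C8, C9 and C3 make up an allene. The hydroxymethyl group stays on C8, now beside the new chain that ends in the aldehyde.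

What shape does the saddle point take? The reacting atoms C2, C4, O5, C3, C9 and C8 form a ring of six atoms there. The saddle point and the minima on both sides were optimised at B3LYP-D3(BJ)/def2-SVP in the gas phase; every other level is a single point on those structures.

How high is the barrier, and how does its value depend on the level named with it? A convention comes before any value: energies are given in electronic energy at B3LYP-D3(BJ)/def2-SVP in the gas phase, unless something else is named, and a barrier is counted from the reactant at its lowest located minimum.

What does the dispersion term do within the geometry's own level? In the calculation, at B3LYP-D3(BJ)/def2-SVP, in electronic energy, the D3(BJ) dispersion term lowers the barrier, counted from the reactant at its lowest located minimum, by 3.3 kcal/mol.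

What does the move to a triple-zeta level with dispersion bring? Here, in electronic energy in the gas phase, the change from B3LYP-D3(BJ)/def2-SVP to PBE0-D3(BJ)/def2-TZVP//B3LYP-D3(BJ)/def2-SVP moves the barrier, counted from the reactant at its lowest located minimum, by 0.6 kcal/mol, which counts as about the same.

And the next level on the same basis set? For this saddle point, in electronic energy in the gas phase, the change from B3LYP-D3(BJ)/def2-SVP to M06-2X/def2-TZVP//B3LYP-D3(BJ)/def2-SVP raises the barrier, counted from the reactant at its lowest located minimum, by 5.6 kcal/mol.

One functional remains, with two basis sets. With the one, in electronic energy in the gas phase, the change from B3LYP-D3(BJ)/def2-SVP to ωB97X-D/6-311+G(d,p)//B3LYP-D3(BJ)/def2-SVP raises the barrier, counted from the reactant at its lowest located minimum, by 4.1 kcal/mol. With the other, in electronic energy in the gas phase, the change from B3LYP-D3(BJ)/def2-SVP to ωB97X-D/def2-TZVP//B3LYP-D3(BJ)/def2-SVP raises the barrier, counted from the reactant at its lowest located minimum, by 5.3 kcal/mol.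

What are the barriers themselves? For the geometry's own level the computed value is a barrier of 26.5 kcal/mol in electronic energy above the reactant at its lowest located minimum at B3LYP-D3(BJ)/def2-SVP in the gas phase. Leaving out the dispersion term gives a barrier of 29.8 kcal/mol in electronic energy above the reactant at its lowest located minimum at B3LYP/def2-SVP//B3LYP-D3(BJ)/def2-SVP in the gas phase. The single point that comes next yields a barrier of 27.1 kcal/mol in electronic energy above the reactant at its lowest located minimum at PBE0-D3(BJ)/def2-TZVP//B3LYP-D3(BJ)/def2-SVP in the gas phase. Then stands a barrier of 32.1 kcal/mol in electronic energy above the reactant at its lowest located minimum at M06-2X/def2-TZVP//B3LYP-D3(BJ)/def2-SVP in the gas phase. The two remaining single points give a barrier of 30.7 kcal/mol in electronic energy above the reactant at its lowest located minimum at ωB97X-D/6-311+G(d,p)//B3LYP-D3(BJ)/def2-SVP in the gas phase and a barrier of 31.8 kcal/mol in electronic energy above the reactant at its lowest located minimum at ωB97X-D/def2-TZVP//B3LYP-D3(BJ)/def2-SVP in the gas phase.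

What does the step release or cost? The geometry's own level has a reaction energy of -26.7 kcal/mol in electronic energy between the separate, relaxed molecules of the two sides at B3LYP-D3(BJ)/def2-SVP in the gas phase. The calculation also finds a reaction energy of -24.1 kcal/mol in electronic energy between the separate, relaxed molecules of the two sides at B3LYP/def2-SVP//B3LYP-D3(BJ)/def2-SVP in the gas phase. Next comes a reaction energy of -24.8 kcal/mol in electronic energy between the separate, relaxed molecules of the two sides at PBE0-D3(BJ)/def2-TZVP//B3LYP-D3(BJ)/def2-SVP in the gas phase. The following single point gives a reaction energy of -20.8 kcal/mol in electronic energy between the separate, relaxed molecules of the two sides at M06-2X/def2-TZVP//B3LYP-D3(BJ)/def2-SVP in the gas phase. The closing pair is a reaction energy of -25.6 kcal/mol in electronic energy between the separate, relaxed molecules of the two sides at ωB97X-D/6-311+G(d,p)//B3LYP-D3(BJ)/def2-SVP in the gas phase and a reaction energy of -24.2 kcal/mol in electronic energy between the separate, relaxed molecules of the two sides at ωB97X-D/def2-TZVP//B3LYP-D3(BJ)/def2-SVP in the gas phase.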